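`C[CH:6]=[N+:1]=[N-:8].c1cncc(C[C:2]#[CH:4])c1>>C[C@@H:6]1[N:1]=[N:8][CH:4]=[C:2]1Cc1cccnc1`

`[CH2:6]=[N+:1]=[N-:8].c1cncc(C[C:2]#[CH:4])c1>>c1cncc(C[C:2]2=[CH:4][N:8]=[N:1][CH2:6]2)c1`

As drawn, from left to right, either reaction is a 1,3-dipolar cycloaddition of a diazo compound to an alkyne.

The methyl member and the hydrogen member share one alkyne: a pyridine ring that carries, at the position meta to its nitrogen, a methylene link to the C2-C4 triple bond, with C4 as the terminal carbon bearing hydrogen. The diazo unit is also common to both: C6 is doubly bonded to N1, which bears the positive formal charge, and N1 is joined to N8, which bears the negative one. In both reactions two bonds form, C6-C2 and N8-C4, and no bond is drawn as breaking. C6-N1 drops to a single bond, and C2-C4 becomes a double bond. The one group that is changed stands on C6, an atom that gains a bond: the methyl member has a methyl group there, and the hydrogen member has a hydrogen in its place. The diazo partner is diazoethane in the methyl member and diazomethane in the hydrogen member. Each product is a neutral five-membered ring of C6, N1, N8, C4 and C2, with N1 doubly bonded to N8 and the methylene-linked pyridine ring on C2. C6 is the saturated ring carbon, bearing a methyl group and a hydrogen in the methyl member's product and two hydrogens in the hydrogen member's.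

At 1.0 kcal/mol or less a gap counts as too close to call; electronic energy and the level B3LYP-D3(BJ)/def2-SVP apply to every barrier here; the geometries come from the gas phase for both media; for either member a barrier is the height above the separated molecules.

In the gas phase the calculation gives 10.2 kcal/mol for the methyl member and 12.4 kcal/mol for the hydrogen member: the two lie 2.2 kcal/mol apart, and the methyl member has the lower barrier.

The methyl member comes to a barrier of 11.1 kcal/mol in a conductor-like polarizable continuum model of toluene, the hydrogen member to one of 13.6 kcal/mol: the methyl member has the lower barrier, by 2.5 kcal/mol.

Set against the gas phase, the conductor-like model of toluene moves the methyl member's barrier by +0.9 kcal/mol and the hydrogen member's by +1.2 kcal/mol; with its sign, as the hydrogen member's barrier less the methyl member's, the gap reads +2.2 kcal/mol and then +2.5 kcal/mol: a move of 0.3 kcal/mol.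

With 406 pairs of 379 reactions of this class counted, a gap moves by 0.3 kcal/mol in the median where a barrier moves by 0.9 kcal/mol (sizes alone), and by 0.7 kcal/mol or less in eight pairs of ten; counted over the 281 pairs whose gap is called in the gas phase: the same order in the conductor-like model of toluene in 261, the other order in none, too close to call in 20; this pair is one of those counted.

As for a further pair of this class, the estimate of the gap in the conductor-like model of toluene is the gap in the gas phase, to within 0.7 kcal/mol in eight cases of ten; against a gap's 0.3 kcal/mol, a barrier's own median move is 0.9 kcal/mol: twice as much or more; the 0.7 kcal/mol comes from the spread of the gaps' moves and says nothing of the error of the continuum model.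

Here the gap moves by 0.3 kcal/mol, which is within the allowance of 0.7 kcal/mol; the pair's order holds: the methyl member has the lower barrier in the gas phase and in the conductor-like model of toluene.

How often such an estimate holds was counted on some computed cases of the class; for further cases it may hold less often.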